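The first thought on seeing these structures is of a ring of four atoms: `C/[C:2](=C/N)[O:5][C:4](=O)[NH:1]C>>C/[C:2](=C/N)[NH:1]C.O=[C:4]=[O:5]`. In the drawing, O5 links C2 to C4, while C4 carries the carbonyl oxygen and N1. N1 carries a methyl group and a hydrogen, and it keeps both on either side of the arrow. C2 carries a methyl group of its own and a double bond to the alkene carbon that holds the amino group, and that double bond stands in the product as well. Two bonds must break, C2-O5 and C4-N1, and one must form, N1-C2. N1 thus moves from C4 to C2, and C4 leaves with O5 as carbon dioxide, where C4-O5 rises to a double bond.

The forecaster reasoned that N1, C4, O5 and C2 would pass through one cyclic transition state. It reasoned that a shift through so small a ring should be hard to pass. The forecaster expected N1 to give up its conjugation with the carbonyl group and to pyramidalize before it could reach C2. The methyl group on C2 and the amino group next door were expected to push electron density into C2. That push should make C2 a poor target for N1, and it should also steady positive character on C2 as the bond to O5 stretched. A methyl group on N1 should help it slightly as a nucleophile. The forecaster judged that the effects on C2 would pull in opposite directions, and it concluded with one figure for the barrier. The forecaster pictured C2-O5 and C4-N1 each stretched at the saddle point, and it assumed a length for each. The transition state should be central, with the breaking bonds loosened and the new bond partly built.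

Now to the calculation, and to the shape of the path. The path has a single stage. What follows is electronic energy at M06-2X/def2-TZVP on geometries from B3LYP-D3(BJ)/def2-SVP in the gas phase wherever nothing else is named, with each barrier counted from the minimum at the reactant end of the path. The whole step comes with a reaction energy of -8.0 kcal/mol in electronic energy between the minima at the two ends of the path at M06-2X/def2-TZVP//B3LYP-D3(BJ)/def2-SVP in the gas phase. Next comes the climb to the saddle point. The barrier in electronic energy above the minimum at the reactant end of the path in the gas phase, always with the saddle point and the minima on both sides as optimised at B3LYP-D3(BJ)/def2-SVP, comes to 58.1 kcal/mol at B3LYP-D3(BJ)/def2-SVP, 57.9 kcal/mol at ωB97M-V/def2-TZVP and 61.6 kcal/mol at M06-2X/def2-TZVP. On the height of that climb, the blind forecast of 45.0 kcal/mol for the barrier in electronic energy above the minimum at the reactant end of the path at M06-2X/def2-TZVP//B3LYP-D3(BJ)/def2-SVP in the gas phase came out 16.6 kcal/mol too low.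

From energies the story moves to the bonds themselves, one side of the ring at a time. On the oxygen side, the optimised structures have a C2-O5 distance of 1.40 Å at the reactant end of the path and a C2-O5 distance of 1.86 Å at the transition state. The forecast of 1.95 Å for C2-O5 came out 0.09 Å too long, which counts as a hit. The nitrogen side of the ring has a C4-N1 distance of 1.37 Å at the reactant end of the path and a C4-N1 distance of 1.49 Å at the transition state. For this second breaking bond, the forecast of 1.85 Å for C4-N1 came out 0.36 Å too long. The new bond comes in with an N1-C2 distance of 1.91 Å, beside an N1-C2 distance of 1.43 Å at the product end of the path.

Lengths alone leave open how much bonding remains, and for that a chemist turns to another measure. By bond order is meant the Wiberg bond order in the IAO basis, by charge the IAO charge, at B3LYP-D3(BJ)/def2-SVP. The saddle point has N1-C2 with a bond order of 0.48 at the transition state and C4-O5 with a bond order of 1.30. For the two breaking bonds, the bond order of C4-N1 at the transition state, 0.84, is larger than that of C2-O5, 0.44. Among the atoms bound for carbon dioxide, C4 has 0.57 e on C4 at the reactant end of the path and 0.57 e on C4 at the transition state. Its partner O5 has -0.36 e on O5 at the reactant end of the path and -0.46 e on O5 at the transition state.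

That leaves the question of where on the path the saddle point stands. N1-C2 has covered 46% of the way to its product bond order, C2-O5 has covered 54% of the way to its product bond order, and C4-N1 has covered 30% of the way to its product bond order. On average the three forming and breaking bonds stand at 43% of their change in bond order. The blind forecast that the transition state would be central holds: the saddle point is central.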